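`COC(=O)[C:4]1=[C:2](c2ccccc2)[CH2:5][C:9](=O)[O:6][CH2:7]1`

Two ring bonds break here, C5-C9 and C7-O6, and no bond forms between atoms that were apart. C5-C2 rises to a double bond, C4-C7 rises to a double bond, O6-C9 rises to a double bond, and C2-C4 drops to a single bond. The whole change is written as `COC(=O)[C:4]1=[C:2](c2ccccc2)[CH2:5][C:9](=O)[O:6][CH2:7]1>>COC(=O)[C:4]([C:2](c1ccccc1)=[CH2:5])=[CH2:7].O=[C:9]=[O:6]`.

The starting material is `COC(=O)C1=C(c2ccccc2)CC(=O)OC1`, or with its labels, `COC(=O)[C:4]1=[C:2](c2ccccc2)[CH2:5][C:9](=O)[O:6][CH2:7]1`. It is a cyclic ester, and the ring has six members. Walking round it from the ring's carbon-carbon double bond, you pass C4, C2, C5, C9, O6 and C7, and then you are back at C4. C9 is the carbonyl carbon of the ester: it carries a carbonyl oxygen outside the ring and is bonded to O6 inside it. C5 and C7 are both methylene carbons. C5 stands between C2 and C9, and C7 stands between C4 and O6.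

Two groups sit on the ring. C4 carries a methyl ester, and C2 carries a phenyl ring, which puts one group on each carbon of the ring's double bond. C7 is the neighbour of the ester-bearing carbon, and C5 is the neighbour of the phenyl-bearing carbon.

Two products come out of the one ring. C9 departs with O6 and the carbonyl oxygen as carbon dioxide, `O=C=O`. The other product is `[CH2:7]=[C:4]([C:2](=[CH2:5])c1ccccc1)C(=O)OC`, an open diene whose four-carbon chain runs C7, C4, C2, C5, with a methylene end at C7 and another at C5. The methyl ester stays on C4 and the phenyl ring stays on C2, so the two groups now sit side by side on the inner carbons of the diene.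

For this reaction's class there is a card, counted over 38 reactions that we computed ourselves; as drawn, each is a retro-hetero-Diels-Alder loss of carbon dioxide from a 3,6-dihydro-2-pyranone to a diene, and each has a path that joins its two ends; all of them start from a 3,6-dihydro-2-pyranone with groups at positions 4 and 5, and have an aryl or hetaryl group as their varied group. Energies are electronic energies at ωB97M-V/def2-TZVP//B3LYP-D3(BJ)/def2-SVP in the gas phase; a barrier counts from the minimum at the reactant end of the path. The card's median barrier is 44.5 kcal/mol, and eight of ten of its barriers lie between 43.0 kcal/mol and 48.5 kcal/mol. How far such an estimate carries, the members show: left out in turn and given the median of the others, they are missed by 1.7 kcal/mol on the mean; for 71% of them the estimate lies within two kcal/mol. Made without this reaction, the estimate is 44.6 kcal/mol. The barrier from the calculation itself is 44.5 kcal/mol. This barrier lies inside the span in which eight of ten of the card's barriers lie. The estimate missed by 0.1 kcal/mol, too high; that is smaller than the card's mean error of 1.7 kcal/mol. At the saddle point, for C5-C9 eight of ten of the card's reactions have 1.70 Å to 1.78 Å, the card estimates 1.75 Å, and the calculation gives 1.75 Å; for C7-O6 eight of ten of the card's reactions have 2.17 Å to 2.25 Å, the card estimates 2.22 Å, and the calculation gives 2.23 Å. By how far its bonds have changed, this is a central transition state.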